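On the left of `O=[N+]([O-])c1ccc([C:7]#[N+:1][CH2-:2])cc1.c1coc([C:8]#[CH:9])c1>>O=[N+]([O-])c1ccc([C:7]2=[N:1][CH2:2][C:8](c3ccco3)=[CH:9]2)cc1`, C7 carries a benzene ring with a nitro group para to it, C2 carries two hydrogens, C8 carries a furan ring joined through the ring carbon next to the furan oxygen, and C9 carries one hydrogen. The step drawn here, read from left to right, is a 1,3-dipolar cycloaddition of a nitrile ylide to an alkyne. One molecule, `[CH2-:2][N+:1]#[C:7]c1ccc([N+](=O)[O-])cc1`, is the nitrile ylide: C7 is triply bonded to N1, N1 bears a formal positive charge, and C2, a methylene end on N1, bears a formal negative charge. The other, `[CH:9]#[C:8]c1ccco1`, is the alkyne, with a triple bond between C8 and C9, and C9 is its terminal carbon. The product side holds one molecule, `O=[N+]([O-])c1ccc([C:7]2=[N:1][CH2:2][C:8](c3ccco3)=[CH:9]2)cc1`, with a ring of five atoms: N1 is doubly bonded to C7, C8 is doubly bonded to C9, C9 lies between the carbons that bear the benzene ring and the furan ring, and C2 lies between N1 and C8. Neither N1 nor C2 bears a formal charge there. Two bonds are new: C7-C9 forms between the nitrile carbon of the ylide and the terminal alkyne carbon, and C2-C8 forms between the methylene end and the alkyne carbon that bears the furan ring. No bond is gone outright: C7-N1 drops from a triple to a double bond, and C9-C8 drops from a triple to a double bond. C7, C8 and C9 each have three neighbours on the product side, where each had two; C2 has four, where it had three. By reaction energy is meant the difference between the separate, relaxed molecules of the two sides; electronic energies in the gas phase are used throughout; both levels are run on one set of geometries, from B3LYP-D3(BJ)/def2-SVP. This step's reaction energy reads -91.1 kcal/mol at B3LYP/def2-SVP and -98.0 kcal/mol at B3LYP-D3(BJ)/def2-SVP: a shift of -6.9 kcal/mol. Among the 296 steps counted for this class, shifts run from -9.4 kcal/mol to -5.8 kcal/mol in eight cases of ten, with a median of -7.3 kcal/mol; among those counted, this step lies inside that span. For a further step of this class, the reaction energy at B3LYP-D3(BJ)/def2-SVP is estimated as the one at B3LYP/def2-SVP less 7.3 kcal/mol, allowing 2.1 kcal/mol (how far that span reaches from its median); the margin tells how well the one level can stand in for the other in this class, not how accurate either is. On this step: -91.1 kcal/mol less 7.3 kcal/mol gives -98.4 kcal/mol; at B3LYP-D3(BJ)/def2-SVP the calculation gives -98.0 kcal/mol; the two values lie 0.4 kcal/mol apart, inside the margin.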